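Which bonds, named by their atom labels, have to be made and broken in `Br[C:8]#[N+:2][O-:9].CN(C)[C:6]#[N:3]>>CN(C)[c:6]1[o:9][n:2][c:8](Br)[n:3]1`? The step drawn here, read from left to right, is a 1,3-dipolar cycloaddition of a nitrile oxide to a nitrile. Two bonds are new on the product side: C8-N3 and O9-C6. The drawing has no bond that is gone. The nitrile oxide `[O-:9][N+:2]#[C:8]Br` has a bromine on C8, a triple bond from C8 to N2, and O9 joined to N2. N2 carries the formal plus charge and O9 the formal minus charge. The nitrile `CN(C)[C:6]#[N:3]` is dimethylcyanamide: C6 is triple-bonded to N3 and carries a dimethylamino group through that group's nitrogen, and N3 has no substituent. The product `CN(C)[c:6]1[n:3][c:8](Br)[n:2][o:9]1` is an oxadiazole, a ring of five atoms running O9, N2, C8, N3, C6, and it is drawn with no formal charges. C8-N2 and N3-C6 are drawn as double bonds in that ring. The energies are electronic, in the gas phase; the geometries come from B3LYP-D3(BJ)/def2-SVP and stay the same at both levels; a reaction energy is the difference between the separate, relaxed molecules of the two sides. At B3LYP-D3(BJ)/def2-SVP this step's reaction energy is -70.5 kcal/mol; at B3LYP-D3(BJ)/def2-TZVP it is -65.3 kcal/mol; the shift is +5.2 kcal/mol. In this class, with 66 steps counted, the shift has a median of +5.7 kcal/mol, eight of ten from +4.7 kcal/mol to +6.2 kcal/mol; this step, one of those counted, lies inside that span. With a further step of this class in hand, add 5.7 kcal/mol to its reaction energy at B3LYP-D3(BJ)/def2-SVP to estimate the one at B3LYP-D3(BJ)/def2-TZVP, allowing 1.0 kcal/mol, as far as that span reaches from the median; it is the shift's spread that the margin measures: how near either level comes to the true value is another matter. Applied to this step, the rule turns -70.5 kcal/mol into -64.8 kcal/mol (plus 5.7 kcal/mol), against -65.3 kcal/mol at B3LYP-D3(BJ)/def2-TZVP, 0.5 kcal/mol away, inside the margin.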